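When someone quotes "the barrier" of this reaction, which number do they mean?

Let us begin with the drawing: `CO[c:5]1o[cH:2][cH:3][cH:7]1.C/[N:8]=[CH:9]/C1OCCO1>>CO[C@:5]12O[C@H:2]([CH:3]=[CH:7]1)[C@H:9](C1OCCO1)[N:8]2C`. On the left stands a furan ring. C5 and C2 are the two carbons next to the ring oxygen: C5 carries the methoxy group, and C2 carries a hydrogen. In the partner, N8 and C9 are the two ends of the carbon-nitrogen double bond: N8 carries a methyl group, and C9 carries a hydrogen and a dioxolane ring. The product has two new bonds, C2-C9 and C5-N8, and the ring oxygen now bridges C2 and C5. C3-C7 rises to a double bond. C2-C3 drops to a single bond, C7-C5 drops to a single bond, and C9-N8 drops to a single bond.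

The step drawn here, read from left to right, is a hetero-Diels-Alder reaction of a diene with a heterodienophile.

At the saddle point the reacting atoms form a ring of six atoms, and its shape is endo. That saddle point is one structure. How high does it stand? From which starting point is the height counted? How far does the figure move when the level of theory or the medium changes?

Let us fix a convention: unless something else is named, barriers are counted from the separated molecules and given in electronic energy, in the gas phase, at ωB97M-V/def2-TZVP//B3LYP-D3(BJ)/def2-SVP. The calculation finds a barrier of 23.1 kcal/mol in electronic energy above the separated molecules at ωB97M-V/def2-TZVP//B3LYP-D3(BJ)/def2-SVP in the gas phase.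

The two partners also form a complex, the minimum at the reactant end of the path. On that zero, the same saddle point carries a barrier of 30.0 kcal/mol in electronic energy above the complex of the two partners at ωB97M-V/def2-TZVP//B3LYP-D3(BJ)/def2-SVP in the gas phase. How far apart do the two zeros lie at the level that produced the geometries? Counted from the complex of the two partners the barrier in electronic energy at B3LYP-D3(BJ)/def2-SVP in the gas phase is 10.2 kcal/mol higher than counted from the separated molecules. One caution: in a basis of this size each partner borrows the other's basis functions once the two are close, which lowers the complex and the transition state by a few kcal/mol against the separated molecules (basis-set superposition).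

Now the level of theory: every structure stays as it is, and only the method and the basis set change. Keeping the structures of the saddle point and of the minima on both sides as B3LYP-D3(BJ)/def2-SVP gave them, the barrier in electronic energy above the separated molecules in the gas phase is 18.0 kcal/mol at B3LYP-D3(BJ)/def2-SVP, 24.6 kcal/mol at B3LYP-D3(BJ)/def2-TZVP, 19.8 kcal/mol at ωB97X-D/def2-SVP, 25.7 kcal/mol at ωB97X-D/def2-TZVP and 23.1 kcal/mol at ωB97M-V/def2-TZVP. Each of these levels also has its own shift against the level of the geometries. Start with the basis set alone: in electronic energy in the gas phase, the change from B3LYP-D3(BJ)/def2-SVP to B3LYP-D3(BJ)/def2-TZVP//B3LYP-D3(BJ)/def2-SVP raises the barrier, counted from the separated molecules, by 6.6 kcal/mol. A change of functional with the basis set kept comes next: in electronic energy in the gas phase, the change from B3LYP-D3(BJ)/def2-SVP to ωB97X-D/def2-SVP//B3LYP-D3(BJ)/def2-SVP raises the barrier, counted from the separated molecules, by 1.8 kcal/mol. Changing both at once is the third case: in electronic energy in the gas phase, the change from B3LYP-D3(BJ)/def2-SVP to ωB97X-D/def2-TZVP//B3LYP-D3(BJ)/def2-SVP raises the barrier, counted from the separated molecules, by 7.7 kcal/mol.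

The medium comes last, with two solvents and two continuum models for each. Take the first solvent: going from the gas phase to a conductor-like polarizable continuum model of acetonitrile at B3LYP-D3(BJ)/def2-SVP, in electronic energy, raises the barrier, counted from the separated molecules, by 1.6 kcal/mol. Its other model comes next: going from the gas phase to the SMD (solvation model based on density) continuum model of acetonitrile at B3LYP-D3(BJ)/def2-SVP, in electronic energy, moves the barrier, counted from the separated molecules, by 0.9 kcal/mol: the two values count as about the same. Then the second solvent: going from the gas phase to a conductor-like polarizable continuum model of toluene at B3LYP-D3(BJ)/def2-SVP, in electronic energy, moves the barrier, counted from the separated molecules, by 0.8 kcal/mol: the two values count as about the same. Its other model completes the set: going from the gas phase to the SMD (solvation model based on density) continuum model of toluene at B3LYP-D3(BJ)/def2-SVP, in electronic energy, moves the barrier, counted from the separated molecules, by 0.5 kcal/mol: the two values count as about the same.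

Where does the step lead? The step shows a reaction energy of 6.2 kcal/mol in electronic energy between the minima at the two ends of the path at B3LYP-D3(BJ)/def2-SVP in the gas phase. The path ends with a reaction energy of 0.5 kcal/mol in electronic energy between the minima at the two ends of the path at ωB97M-V/def2-TZVP//B3LYP-D3(BJ)/def2-SVP in the gas phase.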